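Start with the bonds to be made and broken; the atom labels on this drawing name them: `CC(=O)N[C:9](CCC/[CH:7]=[CH:1]/[CH:3]=[CH2:8])=[CH2:5]>>CC(=O)N[C@:9]12CCC[C@H:7]1[CH:1]=[CH:3][CH2:8][CH2:5]2`. The step drawn here, read from left to right, is an intramolecular Diels-Alder reaction.

C8-C5 and C7-C9 are the two bonds to make. Nothing breaks outright. C5-C9 drops to a single bond, C1-C7 drops to a single bond and C8-C3 drops to a single bond, while C3-C1 rises to a double bond.

The reactant is one open chain that carries both reacting units. C7, C1, C3 and C8 form the diene: C7-C1 is a double bond drawn trans, C1-C3 is a single bond, and C3-C8 is a double bond with C8 as its methylene end. C7, C1 and C3 bear one hydrogen each. The other reacting unit is the double bond C5-C9. C5 is a methylene end with two hydrogens. C9 bears no hydrogen: it holds the nitrogen of an acetamide group and the tether. That tether is three methylene groups in a row, and it links C9 to C7. The nitrogen keeps its hydrogen and its acetyl group through the step.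

The new bond C8-C5 joins the two methylene ends, and the new bond C7-C9 joins the two atoms that carry the tether. The product has a new six-membered ring of C9, C7, C1, C3, C8 and C5, with its one double bond between C1 and C3. It also has a new five-membered ring of C7, C9 and the three tether carbons, and the two rings share C7-C9. C9 is now a quaternary carbon bearing the nitrogen, C7 keeps one hydrogen, and both are drawn as stereocentres.

Both barriers count from the reactant at its lowest located minimum, at B3LYP-D3(BJ)/def2-SVP in the gas phase, with geometries and harmonic frequencies of that level; in this class one molecule passes through the saddle point. Zero-point energy is what a molecule's vibrations keep at absolute zero; a barrier takes in its change from starting point to saddle point. The barrier goes from 23.5 kcal/mol in electronic energy to 24.1 kcal/mol with zero-point energy: by +0.6 kcal/mol. 338 reactions of the class are counted: their median correction is +0.8 kcal/mol, and four of five run from +0.4 kcal/mol to +1.1 kcal/mol. A margin of 0.4 kcal/mol around the electronic barrier plus 0.8 kcal/mol took in at least four in five of these reactions: keep it for a further reaction. Here: 24.3 kcal/mol by the sum, 24.1 kcal/mol by the calculation: 0.2 kcal/mol apart, inside the margin.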